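The groups on and beside the reacting atoms can be read straight off the drawing: `C[C:3]1(C)[S:6][CH:5]=[CH:8][CH:4]=[C:2]1c1ccc(C#N)cc1>>C[C:3](C)=[C:2](c1ccc(C#N)cc1)/[CH:4]=[CH:8]\[CH:5]=[S:6]`.

The step drawn here, read from left to right, is a six-electron ring opening of a 2H-thiopyran, in which the bond from sulfur to the saturated ring carbon breaks, to an open-chain thiocarbonyl compound with a cis middle double bond.

C3, the saturated ring carbon, carries two methyl groups and has no hydrogen, and its two ring neighbours are S6 and C2. C2 is an alkene carbon right beside it and bears the aryl group, a phenyl ring with a cyano group in the para position. On the other side of the sulfur, C5 is an alkene carbon with one hydrogen, and C8 and C4 each carry one hydrogen as well. S6 has no substituent of its own: it is a ring sulfur held by two single bonds, one to C3 and one to C5. The six-membered ring as drawn holds two double bonds, C2-C4 and C8-C5, with the single bond C4-C8 between them.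

One bond breaks, S6-C3. S6-C5 rises to a double bond, C3-C2 rises to a double bond, and C4-C8 rises to a double bond. C2-C4 drops to a single bond, and C8-C5 drops to a single bond. What is new in the product is the open chain: C3 now has three carbon neighbours, its two methyl groups and C2, S6 is a terminal sulfur with C5 as its one neighbour, and C2 and C5 stand on the same side of C4-C8.

The two barriers are taken from the reactant at its lowest located minimum; one level serves throughout, B3LYP-D3(BJ)/def2-SVP, for geometries and harmonic frequencies too; free energies are for an ideal gas at 1 atm, 298.15 K; in this class one molecule passes through the saddle point. To the electronic barrier are added the changes in zero-point energy and thermal enthalpy and the entropy term, which is minus the temperature times the change in entropy. The electronic barrier of this step, 22.6 kcal/mol, becomes 21.2 kcal/mol in free energy: the correction amounts to -1.4 kcal/mol. -0.2 kcal/mol is the entropy term by itself: translation and nearly all rotation of the single molecule carry through to the saddle point unchanged. The class is counted over 53 steps: their median correction is -1.6 kcal/mol, and four in five of them fall between -2.2 kcal/mol and -1.4 kcal/mol; the step told here lies at the upper end of that range. Taking 1.6 kcal/mol off the electronic barrier of each of these steps gave the one in free energy to within 0.6 kcal/mol in at least four cases in five: the margin to keep. For this step the median correction gives 21.0 kcal/mol, the computed barrier 21.2 kcal/mol: a gap of 0.2 kcal/mol, inside the margin. With the geometries unchanged, a better level, ωB97M-V/def2-TZVP, gives this step an electronic barrier of 30.7 kcal/mol.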